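Which bonds have to be made and broken to turn the left side of `C/[N:4]=[C:9](\C(F)(F)F)[O:7][c:8]1ccccc1>>C[N:4]([C:9](C(F)(F)F)=[O:7])[c:8]1ccccc1` into the right side?

C8-N4 has to be made and C8-O7 has to be broken: one new bond and one lost. The step drawn here, read from left to right, is a Chapman rearrangement. On the left stands an imidate, a single open-chain molecule in which O7 links C8 of the phenyl ring to C9. On the right stands a tertiary amide, again a single molecule and built from the same atoms, which makes the two sides isomers. The two drawn changes at C8 are joined by two more along the chain between N4 and O7. In the imidate, N4 is joined to C9 by a double bond, and O7 is joined to C9 by a single bond. In the amide, O7-C9 rises to a double bond and C9-N4 drops to a single bond, which makes O7 a carbonyl oxygen. C8 is a ring carbon of the phenyl group, and the ring carries no other substituent. N4 carries a methyl group, and C9 carries a trifluoromethyl group. In the amide, N4 has three single bonds to carbon: to C8, to C9 and to its methyl group. Both molecules are neutral as drawn.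

A reaction energy here is the product side's energy less the reactant side's, taken between the reactant and the product, each at its lowest located minimum; the class is one in which one molecule becomes another; a single level serves throughout, B3LYP-D3(BJ)/def2-SVP in the gas phase, for geometries and harmonic frequencies too. The electronic reaction energy of this step, -21.7 kcal/mol, becomes -21.3 kcal/mol with zero-point energy: the correction amounts to +0.4 kcal/mol. The correction is a change in zero-point energy, the energy that every vibration keeps even at absolute zero: no molecule is gained or lost here, so the correction reflects stiffer or softer vibrations, not more or fewer of them. For the 14,077 computed steps of whatever class in which one molecule becomes another, the largest with 26 non-hydrogen atoms, 0.0 kcal/mol is the median correction, and from -0.9 kcal/mol to +1.8 kcal/mol lie four in five; without a class to go by, the estimate is the electronic reaction energy itself, give or take 1.8 kcal/mol. The 151 steps counted for this class have their median correction at +0.6 kcal/mol, and four in five of the corrections lie between +0.3 kcal/mol and +0.8 kcal/mol; the step told here stands inside that range. To estimate the reaction energy with zero-point energy of a further step of this class, add 0.6 kcal/mol to its electronic reaction energy and allow 0.3 kcal/mol, that range's farthest reach from its median; it is the correction's spread that the margin measures: how accurate the reaction energy is at this level is another matter. On this step the coarser rule adds nothing: -21.7 kcal/mol against -21.3 kcal/mol computed, 0.4 kcal/mol apart, inside the coarser rule's margin of 1.8 kcal/mol. The class's rule yields -21.7 kcal/mol plus 0.6 kcal/mol, that is -21.1 kcal/mol, and leaves 0.2 kcal/mol to the computed -21.3 kcal/mol: inside the class's margin of 0.3 kcal/mol; the nearer estimate is the class's.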